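Look at the step on the board: `COc1ccc2c(c1)c1c(n2C)C2(CCN(Cc3ccc(F)cc3F)CC2)[N@@+:4]([CH2:8][CH:6]=[CH2:2])([O-:5])CC1>>C1C2(CCN(C1)Cc1ccc(F)cc1F)[N:4]([O:5][CH2:2][CH:6]=[CH2:8])CCc1c3c(n(c12)C)ccc(c3)OC`. Which bonds have to be made and broken? C2-O5 forms and C8-N4 breaks. The drawing shows you two more changes: C6-C8 becomes double, and C2-C6 becomes a single bond. The drawing shows a [2,3]-sigmatropic shift of an N-allyl amine oxide.

What sits on the reacting atoms? N4 carries a formal positive charge and O5, bonded to it, a formal negative one. N4 also belongs to a ring, and its ring neighbours are a methylene group and a carbon with no hydrogen on it, shared by two rings. C2 is the terminal methylene carbon of the allyl group, C6 its middle carbon, and C8 the methylene carbon bonded to N4. In the product, N4 and O5 are both neutral, and O5 carries the allyl group through C2.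

Now you have your questions. How far apart are C2 and O5 at the saddle point? How much has C8-N4 stretched? How large is the barrier, and where does the step finish?

Take the breaking bond: the reactant has a C8-N4 distance of 1.52 Å at the path's start, and the optimised saddle point shows C8-N4 measuring 2.06 Å at the transition state. The forming bond shows a C2-O5 distance of 1.99 Å at the saddle point, and the product has C2-O5 of length 1.42 Å at the product end of the path.

Next, the bond orders: GFN2-xTB supplied the Wiberg bond orders. For the bonds being made and broken, the calculation returns a C2-O5 bond order of 0.41 at the transition state and a C8-N4 bond order of 0.34. Within the allyl group, the saddle point shows a C6-C8 bond order of 1.48 and a C2-C6 bond order of 1.45.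

Now the energy. The scale is gas-phase electronic energy, from the path's first minimum, unless noted. OrbMol v2 (a neural network potential) gave both energies and geometries. How high is the climb? The calculation shows a barrier of 21.2 kcal/mol. And where does the step finish? The computed result is a reaction energy of -11.8 kcal/mol between the minima at either end. The barrier comes from one initial conformer. The potential was trained to match ωB97M-V/def2-TZVPD. To agree with DFT on similar steps, the energy of the saddle point was lowered by three tenths of a kcal/mol.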